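Exam question: what barrier and what reaction energy does this step have at each of three levels of theory, taken on one set of optimised structures?

In `C/[CH:1]=[N+:4](/C)[O-:3]`, C1 carries a methyl group and a hydrogen, and its neighbour N4 carries a methyl group and O3, with a formal positive charge on N4 and a formal negative charge on O3. In `CCC(=O)/[CH:7]=[CH:9]\C`, C7 carries the propanoyl group and C9 carries a methyl group. The step as drawn is `C/[CH:1]=[N+:4](/C)[O-:3].CCC(=O)/[CH:7]=[CH:9]\C>>CCC(=O)[C@@H:7]1[C@H:1](C)[N:4](C)[O:3][C@@H:9]1C`.

As drawn, from left to right, this step is a 1,3-dipolar cycloaddition of a nitrone to an alkene.

C1 becomes joined to C7 and O3 to C9, so the product holds a ring of five atoms: C1, N4, O3, C9 and C7. C1-C7 and O3-C9 are the new bonds, while C7-C9 drops to a single bond and C1-N4 drops to a single bond.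

The saddle point and the minima on both sides were optimised at B3LYP-D3(BJ)/def2-SVP in the gas phase. The saddle point is exo, with the propanoyl carbonyl group s-cis to the C7-C9 double bond, and the reacting atoms form a ring of five atoms. Every other level here is a single point on those geometries. How high is the barrier on the geometry's own level, and what does each single point make of it?

Energies are given in electronic energy at B3LYP-D3(BJ)/def2-SVP in the gas phase and a barrier is counted from the separated molecules, unless something else is named.

The optimised structures give the step a barrier that comes to 6.5 kcal/mol in electronic energy above the separated molecules at B3LYP-D3(BJ)/def2-SVP in the gas phase. For the whole step the calculation finds a -25.7 kcal/mol reaction energy in electronic energy between the separate, relaxed molecules of the two sides at B3LYP-D3(BJ)/def2-SVP in the gas phase.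

What does a single point at M06-2X/6-311+G(d,p) give for the same step? The step there has a barrier that comes to 9.2 kcal/mol in electronic energy above the separated molecules at M06-2X/6-311+G(d,p)//B3LYP-D3(BJ)/def2-SVP in the gas phase. With B3LYP-D3(BJ)/def2-SVP as the reference, M06-2X/6-311+G(d,p)//B3LYP-D3(BJ)/def2-SVP gives a barrier, counted from the separated molecules, that is 2.7 kcal/mol higher, in electronic energy in the gas phase. Between the two sides of the drawing the calculation places a -30.8 kcal/mol reaction energy in electronic energy between the separate, relaxed molecules of the two sides at M06-2X/6-311+G(d,p)//B3LYP-D3(BJ)/def2-SVP in the gas phase.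

And what does a single point at PBE0-D3(BJ)/def2-TZVP give? This time the step has a barrier that comes to 9.5 kcal/mol in electronic energy above the separated molecules at PBE0-D3(BJ)/def2-TZVP//B3LYP-D3(BJ)/def2-SVP in the gas phase. With B3LYP-D3(BJ)/def2-SVP as the reference, PBE0-D3(BJ)/def2-TZVP//B3LYP-D3(BJ)/def2-SVP gives a barrier, counted from the separated molecules, that is 3.0 kcal/mol higher, in electronic energy in the gas phase. For the whole step the last single point brings a -27.0 kcal/mol reaction energy in electronic energy between the separate, relaxed molecules of the two sides at PBE0-D3(BJ)/def2-TZVP//B3LYP-D3(BJ)/def2-SVP in the gas phase.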